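I begin with what the forecaster could see. It had the two drawn structures, the list of changing bonds, the level and the medium. It had no energy, no distance and no bond order from any calculation.

I read the structures myself. The reactant is `N[C:9]1([CH2:1]O)[NH:5][C:7]1=O`. I count the ring: C9, N5 and C7, three atoms. C9 carries an amino group and the hydroxymethyl carbon C1. C7 carries the carbonyl oxygen. N5 carries one hydrogen. The product is `[H]/[N:5]=[C:9](\N)[C:7](=O)[CH2:1]O`, an open chain. I set the two pictures side by side. C1-C9 breaks. C7-N5 breaks. C1-C7 forms. In the drawing, C9-N5 rises to a double bond. The four reacting atoms, C1, C9, N5 and C7, form a ring of four at the saddle point.

Now the forecaster's reasoning. The forecaster pictured a bridged transition state, with C1 expected to sit between C9 and C7 and to be partly bonded to both. It reasoned that the nitrogen lone pairs next to C9 would steady that carbon as C1 departs. It reasoned that opening the small ring would ease the stretching of both breaking bonds. The forecaster judged an alkyl shift with expulsion of an amide nitrogen to be demanding all the same, and it expected the lack of a proton relay in the gas phase to keep the barrier up. For the lengths, it expected C1-C9 to be well stretched. It expected C7-N5 to be somewhat less advanced, since the forecaster thought that the nitrogen would depart only after the migrating carbon had begun to bridge. The forecaster assumed bond breaking to be roughly at its middle and the product to be the more stable side, and it concluded that the transition state would be central.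

Now the calculation, geometry before energy. The saddle point shows 2.15 Å for C1-C9 and 1.61 Å for C7-N5 and 2.01 Å for C1-C7 at the transition state. I want bond orders beside the lengths, and I fix the terms: by bond order is meant the Wiberg bond order in the IAO basis, by charge the IAO charge, at B3LYP-D3(BJ)/def2-SVP on the data set's geometries. The calculation gives a bond order of 0.30 for C1-C9 at the transition state, a bond order of 0.70 for C7-N5 and a bond order of 0.34 for C1-C7. The fourth bond of the ring shows a bond order of 1.07 for C9-N5. On how far each breaking bond has changed: C1-C9 has made 70% of its change in bond order, and C7-N5 has made 44% of its change in bond order. For the new bond, C1-C7 has made 35% of its change in bond order. I compare the two breaking bonds: at the transition state, C1-C9 is further along than C7-N5. For all three, the three forming and breaking bonds have made 49% of their change in bond order on average at the transition state.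

Next I need heights, and a convention for them: barriers are counted from the reactant as the data set optimised it on its own; unless something else is named they are given in electronic energy, in the gas phase, at B3LYP-D3/TZVP. The RGD1 data set gives the energies, at B3LYP-D3/TZVP; ours, on the set's geometries, are the bond orders and charges, at B3LYP-D3(BJ)/def2-SVP; the set assigned the saddle point to this reaction with a trained classifier, and it reports no path followed from it at a DFT level. The data set lists this step in the opposite direction: the side told here as the reactant is the one that it lists as the product, and the barrier told here is counted from the data set's own energies of the saddle point and of that side. The calculation gives a 57.8 kcal/mol barrier in electronic energy at B3LYP-D3/TZVP in the gas phase (above the reactant as the data set optimised it on its own). For the two sides it gives a reaction energy in electronic energy at B3LYP-D3/TZVP in the gas phase (between the molecules of the two sides, each as the data set optimised it on its own) that comes to -27.2 kcal/mol. The way back has an 85.0 kcal/mol reverse barrier in electronic energy at B3LYP-D3/TZVP in the gas phase (above the product as the data set optimised it on its own).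

Now I go item by item. On the height: the blind forecast of 40.0 kcal/mol for the barrier in electronic energy at B3LYP-D3/TZVP in the gas phase (above the reactant as the data set optimised it on its own) lies 17.8 kcal/mol under the calculated value. On the migrating carbon's old bond: the blind forecast of 2.05 Å for C1-C9 at the transition state is 0.10 Å shorter than the calculated value and counts as a hit. On the amide bond: the forecast of 1.90 Å for C7-N5 is 0.29 Å longer than the calculated value. On the position of the saddle point: the blind forecast that the transition state would be central holds: the transition state is central.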